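`FC(F)(F)[C:5]1=[CH:3][C@@H:9](C2CC2)[O:1]1>>FC(F)(F)[C:5](/[CH:3]=[CH:9]/C1CC1)=[O:1]`

`CO[C@@H:9]1[CH:3]=[C:5](C(F)(F)F)[O:1]1>>CO/[CH:9]=[CH:3]/[C:5](C(F)(F)F)=[O:1]`

As drawn, from left to right, either reaction is a four-electron ring opening of a 2H-oxete.

The same ring stands in both reactions: four members, one oxygen and three carbons, with one carbon-carbon double bond. On the page, O1 is bonded to C5 and to C9, and C3 sits between C5 and C9. C5 and C3 share the double bond. C5 carries a trifluoromethyl group, C3 carries a hydrogen, and C9 carries a hydrogen and the one group that differs.

The bond changes are the same for both. O1-C9 breaks and the ring opens, and no bond forms between atoms that were apart. O1-C5 rises to a double bond, C3-C9 rises to a double bond, and C5-C3 drops to a single bond.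

In the cyclopropyl member, C9 carries a cyclopropyl ring, joined through one of its carbons. In the methoxy member, C9 carries a methoxy group, joined through its oxygen. Either group sits directly on C9, the carbon end of the bond that breaks. C9 is a stereocentre in both starting molecules and is one no longer in the products.

The cyclopropyl member ends as an open-chain trifluoromethyl ketone, with the carbonyl at C5 and O1 and the cyclopropyl ring on C9 of the C3-C9 double bond. The methoxy member ends as the same kind of ketone, with the methoxy group on C9. Both products have that double bond drawn trans.

No structure is optimised anew for either level: the geometries are those of B3LYP-D3(BJ)/def2-SVP; the two barriers have one kind of zero: the reactant at its lowest located minimum; electronic energy and the gas phase hold for every barrier here; two barriers that lie 1.0 kcal/mol or less apart count as too close to call.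

The cyclopropyl member comes to a barrier of 17.5 kcal/mol at B3LYP-D3(BJ)/def2-SVP, the methoxy member to one of 8.6 kcal/mol; the methoxy member's is the lower by 8.9 kcal/mol.

The barriers at B3LYP-D3(BJ)/def2-TZVP are 15.1 kcal/mol for the cyclopropyl member and 6.9 kcal/mol for the methoxy member; the gap is 8.2 kcal/mol, and the lower barrier is the methoxy member's.

From B3LYP-D3(BJ)/def2-SVP to B3LYP-D3(BJ)/def2-TZVP the cyclopropyl member's barrier moves by -2.4 kcal/mol and the methoxy member's by -1.7 kcal/mol; with its sign, as the methoxy member's barrier less the cyclopropyl member's, the gap reads -8.9 kcal/mol and then -8.2 kcal/mol: a move of 0.7 kcal/mol.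

Among 368 counted pairs that 264 reactions of the class form, by size, the median move is 1.8 kcal/mol for a barrier and 0.3 kcal/mol for a gap, and eight gaps of ten move by 0.6 kcal/mol or less; the order that is called at B3LYP-D3(BJ)/def2-SVP, in 296 pairs, stands at B3LYP-D3(BJ)/def2-TZVP in 291, is turned round in none and is too close to call in 5; the count holds this pair too.

For a further pair of this class, the gap at B3LYP-D3(BJ)/def2-TZVP is estimated as the gap at B3LYP-D3(BJ)/def2-SVP, plus or minus 0.6 kcal/mol in eight cases of ten; a single barrier is another matter: its median move, 1.8 kcal/mol, is at least twice the gap's, 0.3 kcal/mol; these numbers leave aside how near either level comes to the truth.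

The gap of this pair moves by 0.7 kcal/mol, which lies beyond the 0.6 kcal/mol of eight in ten; and the order stands: the lower barrier is the methoxy member's at B3LYP-D3(BJ)/def2-SVP and at B3LYP-D3(BJ)/def2-TZVP.

How often such an estimate holds was counted on some computed cases of the class; for further cases it may hold less often.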